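Question: how high is the barrier of this step, and what do other levels of theory give on the same structures?

In the reaction `C[Si](C)(C)/[CH:1]=[CH:4]\C.C[C:3](=[O:7])[O:5][OH:10]>>C[Si](C)(C)[C@H:1]1[C@@H:4](C)[O:10]1.C[C:3]([OH:7])=[O:5]`, C1 carries the trimethylsilyl group, C4 carries a methyl group, and a double bond joins the two carbons. In the second molecule, O10 bears H10 and is bonded to O5, while C3 holds O5, the carbonyl oxygen O7 and a methyl group.

The step drawn here, read from left to right, is an epoxidation of an alkene by a peracid (the Prilezhaev reaction).

The product on the right holds a three-membered ring of two carbons and one oxygen. Three bonds form: C4-O10, C1-O10 and H10-O7. Two bonds break: O10-H10 and O10-O5. C4-C1 drops to a single bond. In the acid on the right, C3-O7 drops to a single bond and O5-C3 rises to a double bond.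

Two questions stand open. How much energy does the saddle point need, and how much does the whole step release? How do those numbers read at each further level?

The saddle point and the minima on both sides were optimised at B3LYP-D3(BJ)/def2-SVP, and every other level is a single point on those geometries. Here the level is B3LYP-D3(BJ)/def2-SVP in the gas phase, energies are told in electronic energy and a barrier is measured from the separated molecules, save where something else is named. The step has a barrier that comes to 8.6 kcal/mol in electronic energy above the separated molecules at B3LYP-D3(BJ)/def2-SVP in the gas phase. Between its two sides the calculation finds a reaction energy of -46.4 kcal/mol in electronic energy between the separate, relaxed molecules of the two sides at B3LYP-D3(BJ)/def2-SVP in the gas phase.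

Another functional on the same basis set comes next. This single point yields a barrier that comes to 12.9 kcal/mol in electronic energy above the separated molecules at PBE0-D3(BJ)/def2-SVP//B3LYP-D3(BJ)/def2-SVP in the gas phase. From B3LYP-D3(BJ)/def2-SVP to PBE0-D3(BJ)/def2-SVP//B3LYP-D3(BJ)/def2-SVP the barrier, counted from the separated molecules, rises by 4.3 kcal/mol; both barriers are in electronic energy in the gas phase. For the two sides it gives a reaction energy of -51.3 kcal/mol in electronic energy between the separate, relaxed molecules of the two sides at PBE0-D3(BJ)/def2-SVP//B3LYP-D3(BJ)/def2-SVP in the gas phase.

A further functional on that basis set comes after it. Here the step has a barrier that comes to 19.5 kcal/mol in electronic energy above the separated molecules at ωB97X-D/def2-SVP//B3LYP-D3(BJ)/def2-SVP in the gas phase. From B3LYP-D3(BJ)/def2-SVP to ωB97X-D/def2-SVP//B3LYP-D3(BJ)/def2-SVP the barrier, counted from the separated molecules, rises by 10.9 kcal/mol; both barriers are in electronic energy in the gas phase. The two sides are separated by a reaction energy of -51.8 kcal/mol in electronic energy between the separate, relaxed molecules of the two sides at ωB97X-D/def2-SVP//B3LYP-D3(BJ)/def2-SVP in the gas phase.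

The basis set is the next change, with that functional kept. The computed step now shows a barrier that comes to 18.7 kcal/mol in electronic energy above the separated molecules at ωB97X-D/6-311+G(d,p)//B3LYP-D3(BJ)/def2-SVP in the gas phase. From B3LYP-D3(BJ)/def2-SVP to ωB97X-D/6-311+G(d,p)//B3LYP-D3(BJ)/def2-SVP the barrier, counted from the separated molecules, rises by 10.1 kcal/mol; both barriers are in electronic energy in the gas phase. The two sides stand apart by a reaction energy of -50.8 kcal/mol in electronic energy between the separate, relaxed molecules of the two sides at ωB97X-D/6-311+G(d,p)//B3LYP-D3(BJ)/def2-SVP in the gas phase.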